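Question: for the step `C/[C:6](C[NH:9]O)=[CH:2]\[NH2:5]>>[H]/[N:5]=[CH:2]/[C:6]1(C)C[N:9]1O.[H][H]`, how high is the barrier, and where between the two sides does the transition state stand? The convention of the answer is this: the level is B3LYP-D3/TZVP in the gas phase and the energies are given in electronic energy, unless something else is named; a barrier is counted from the reactant as the data set optimised it on its own. The energies are the RGD1 data set's own, at B3LYP-D3/TZVP; the set assigned the saddle point to this reaction with a trained classifier and reports no path followed from it at a DFT level; bond orders and charges are ours, at B3LYP-D3(BJ)/def2-SVP on the data set's geometries.

Solution. The drawn structures give the bookkeeping. In the reactant, C6 and C2 share the double bond, C2 carries the amino nitrogen N5, and a methylene group on C6 carries N9, which bears a hydroxyl group and H9. In the products, N9 is bonded to C6 in a three-membered ring, N5 and C2 share a double bond, and H5 and H9 make up a molecule of dihydrogen. Four bonds are therefore made or unmade: H9-H5 forms, N9-C6 forms, N9-H9 breaks and N5-H5 breaks. Between the same two pictures C6-C2 drops to a single bond and N5-C2 rises to a double bond. The reacting atoms H9, H5, N5, C2, C6 and N9 close a ring of six at the saddle point.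

The question of height comes next. The forecaster reasoned that two strong bonds from nitrogen to hydrogen would have to be given up in return for a weak ring bond and the bond between the two hydrogens. It reasoned that closing a small ring should cost energy at the saddle point, and that bringing the two distant hydrogens into contact should demand a tight arrangement. The forecaster thought the hydroxyl group would make N9 a poorer nucleophile, and it thought the amino group would help only slightly. On those reasons it expected a high barrier.

For this step the calculation gives a 100.4 kcal/mol barrier in electronic energy at B3LYP-D3/TZVP in the gas phase (above the reactant as the data set optimised it on its own). On the height: the blind forecast of 64.0 kcal/mol for the barrier in electronic energy at B3LYP-D3/TZVP in the gas phase (above the reactant as the data set optimised it on its own) was 36.4 kcal/mol too low. The balance between the two sides comes out as a 43.7 kcal/mol reaction energy in electronic energy at B3LYP-D3/TZVP in the gas phase (between the molecules of the two sides, each as the data set optimised it on its own). For the back reaction the calculation gives a reverse barrier of 56.6 kcal/mol in electronic energy at B3LYP-D3/TZVP in the gas phase (above the separate products, each as the data set optimised it on its own).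

Now the geometry of the saddle point. The forecaster expected the bond between the two hydrogens to be close to complete there. It expected N9-H9 to be clearly stretched but not yet gone, since it thought the bonds from nitrogen to hydrogen would lengthen in concert with the ring closure. The calculated saddle point shows 0.97 Å for H9-H5 and 2.23 Å for N9-C6 and 1.50 Å for N9-H9 and 1.51 Å for N5-H5 at the transition state. On the new bond between the hydrogens: the forecast of 0.95 Å for H9-H5 was 0.02 Å too short, which counts as a hit. On the bond from N9 to its hydrogen: the forecast of 1.45 Å for N9-H9 was 0.05 Å too short, which counts as a hit.

What remains is how far each bond has come, and for that a definition is needed: charges are IAO charges and bond orders are Wiberg bond orders in the IAO basis, at B3LYP-D3(BJ)/def2-SVP on the data set's geometries. For the two bonds that break, N9-H9 has made 54% of its change in bond order at the transition state, and N5-H5 has made 60% of its change in bond order. For the two that form, H9-H5 has made 48% of its change in bond order, and N9-C6 has made 26% of its change in bond order. On the ring closure set against the hydrogen transfer: at the transition state, H9-H5 is further along than N9-C6. The carbon and nitrogen backbone shows C6-C2 with a bond order of 1.43 at the transition state and N5-C2 with a bond order of 1.46. Over the whole set, the four forming and breaking bonds have made 47% of their change in bond order on average, and the calculation gives a synchronicity of 0.85 at the transition state. On the position of the saddle point: the transition state is central.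

The answer: a barrier of 100.4 kcal/mol in electronic energy at B3LYP-D3/TZVP in the gas phase (above the reactant as the data set optimised it on its own); a central transition state.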